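Which groups sit on the reacting atoms of `C[Se@@:9](=[O:7])[CH2:6]/[CH:8]=[CH:4]/c1ccccc1F>>C[Se:9][O:7][C@@H:4](c1ccccc1F)[CH:8]=[CH2:6]`? As drawn, from left to right, this step is a [2,3]-sigmatropic rearrangement of an allylic sulfoxide or selenoxide (the Mislow-Evans type).

What is the reactant? It is a selenoxide. Se9 carries a methyl group, the oxygen O7 by a drawn double bond, and the methylene carbon C6, and its configuration is drawn as defined. C6 is joined to C8, and C8 is joined to C4 by a double bond drawn trans. C4 carries one hydrogen and a phenyl ring with a fluorine ortho to the point of attachment.

What is the product? Its selenium and oxygen form a chain: Se9, with its methyl group, is singly bonded to O7, and O7 is bonded to C4. C4 is now a drawn stereocentre, and C6 is a methylene end.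

Which bonds change? C4-O7 forms and C6-Se9 breaks. Se9-O7 drops to a single bond, C4-C8 drops to a single bond, and C8-C6 rises to a double bond.

What shape do the reacting atoms take at the saddle point? In the calculation, C4, C8, C6, Se9 and O7 form a ring of five atoms there.

A solvent model enters by single points alone, on the geometries optimised in the gas phase; barriers are heights above the reactant at its lowest located minimum; all barriers rest on electronic energies from B3LYP-D3(BJ)/def2-SVP. The barrier of this step is 8.0 kcal/mol in the gas phase, 11.4 kcal/mol in a conductor-like polarizable continuum model of acetonitrile, a shift of +3.4 kcal/mol with the change of medium. Across the 157 steps counted in this class, the median of the shifts is +2.8 kcal/mol, and +1.9 kcal/mol to +3.4 kcal/mol is the span of eight in ten; this step is one of the counted; it lies at the upper edge of that span. With a further step of the class in view, the class's rule gives that step's barrier in the conductor-like model of acetonitrile as the one in the gas phase plus 2.8 kcal/mol; the margin on that is 0.9 kcal/mol, the span's greatest distance from the median; the margin is as wide as the shift scatters in the class and says nothing of a model's accuracy. Carried out on this step, the rule gives 8.0 kcal/mol plus 2.8 kcal/mol, that is 10.8 kcal/mol; computed in the conductor-like model of acetonitrile, the barrier is 11.4 kcal/mol; the two lie 0.6 kcal/mol apart, inside the margin; with nothing added the gap would be 3.4 kcal/mol. With the geometries unchanged, a better level, ωB97M-V/def2-TZVP, gives this step a gas-phase barrier of 16.3 kcal/mol.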